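Read as drawn, the step is `C[C:4](=O)[NH2:7].N=[C:6]=[O:8]>>[H]/N=[C:6](\[O:8][C:4](C)=O)[NH2:7]`. Acetamide, `C[C:4]([NH2:7])=O`, supplies C4, its carbonyl carbon, which carries a methyl group and a doubly bonded oxygen besides N7, the amide nitrogen, which holds two hydrogens. Isocyanic acid, `N=[C:6]=[O:8]`, supplies C6, a carbon with two neighbours: O8, a terminal oxygen joined by a double bond, and a nitrogen joined by a double bond and bearing one hydrogen. A class means here the same pattern of bonds that form, break or change their order, between the same elements; its members are steps of two public data sets, computed anew.

Four bonds change, all among the atoms C4, N7, C6 and O8. C4-N7 breaks, which parts the amino group from the carbonyl carbon of acetamide. C6-N7 forms, and N7 passes to the carbon of the other molecule with its two hydrogens still in place. C4-O8 forms, and C6-O8 drops to a single bond. No hydrogen changes its atom in the drawing, and the methyl group and the doubly bonded oxygen stay on C4. The carbon-nitrogen double bond at C6 stands on both sides of the arrow, and neither C4 nor C6 carries a hydrogen on either side. In the product, O8 is a bridge between C6 and C4. C6 now bears three neighbours, the amino group, the imine nitrogen and O8, while C4 has three as well, with O8 in the place that N7 held. At the saddle point the reacting atoms form a ring of four atoms, in the sequence C4, N7, C6, O8.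

Both barriers are electronic energies in the gas phase, counted from the separated molecules, on geometries from B3LYP-D3(BJ)/def2-SVP. At M06-2X/def2-TZVP this step's barrier is 37.8 kcal/mol, at ωB97M-V/def2-TZVP 36.3 kcal/mol: a move by -1.5 kcal/mol. Its class, 121 steps computed alike, has a median of -1.0 kcal/mol for that change, with eight of ten from -2.4 kcal/mol to -0.1 kcal/mol: this step lies inside that span. For a next step of this class computed alike: add the class's median to the barrier at M06-2X/def2-TZVP and allow for 1.4 kcal/mol: in eight of ten or more of these steps the sum lay that near the barrier at ωB97M-V/def2-TZVP. This step's own sum, 36.8 kcal/mol, misses its barrier at ωB97M-V/def2-TZVP by 0.5 kcal/mol: within the allowance; with nothing added the two barriers lie 1.5 kcal/mol apart; this step is one of the 121 steps counted.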